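In `COc1ccccc1[C:5]#[N+:2][N-:3][C:1](C)=[CH2:9]>>COc1ccccc1[C:5]1=[N:2][N:3]=[C:1](C)[CH2:9]1`, the groups at the reacting atoms can be read straight off the drawing: C5 bears a phenyl ring with a methoxy group ortho to the point of attachment, and C1 bears a methyl group. The step drawn here, read from left to right, is a 1,5-electrocyclisation of an N-vinyl nitrile imine. On the left, the reacting atoms form an open chain: C5 is triply bonded to N2, which carries a formal positive charge; N2 is joined to N3, which carries a formal negative charge; N3 is singly bonded to C1; and C1 is doubly bonded to the methylene end C9. The molecule on the right is uncharged and holds a five-membered ring of C5, N2, N3, C1 and C9, with its two nitrogen atoms adjacent. C5-C9 is the one new bond, and it joins the aryl-bearing carbon to the methylene carbon. No bond between two atoms is lost. C1-C9 drops to a single bond, and N3-C1 rises to a double bond. C5-N2, a triple bond on the left, is a double bond on the right. Each reaction energy is taken between the reactant and the product, each at its lowest located minimum; both levels are run on one set of geometries, from B3LYP-D3(BJ)/def2-SVP; all energies are electronic energies in the gas phase. This step's reaction energy is -39.4 kcal/mol at B3LYP-D3(BJ)/def2-SVP and -50.1 kcal/mol at ωB97M-V/def2-TZVP, a shift of -10.7 kcal/mol. For this class (133 counted steps), the same change of level shifts the reaction energy by -11.2 kcal/mol in the median, by -12.4 kcal/mol to -10.3 kcal/mol in eight of ten; among those counted, this step lies inside that span. On a further step of the class, its reaction energy at B3LYP-D3(BJ)/def2-SVP less 11.2 kcal/mol stands for the one at ωB97M-V/def2-TZVP, give or take 1.2 kcal/mol, as far as that span reaches from the median; the margin tells how well the one level can stand in for the other in this class, not how accurate either is. On this step: -39.4 kcal/mol less 11.2 kcal/mol gives -50.6 kcal/mol; the calculation at ωB97M-V/def2-TZVP has -50.1 kcal/mol; 0.5 kcal/mol apart, inside the margin.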